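Let us read the board as drawn: `C(=O)(c1cc(/N=N/c2ccc(S(=O)(=O)N)cc2)c(cc1)O)/[CH:6]=[CH:2]/c1ccccc1C.[CH:1]1=[CH:9][CH:8]=[CH:5]C1>>O=S(c1ccc(cc1)/N=N/c1c(O)ccc(C(=O)[C@@H:6]2[C@@H:1]3C[C@H:5]([C@H:2]2c2ccccc2C)[CH:8]=[CH:9]3)c1)(N)=O`. C2 carries a benzene ring with a methyl group beside the point of attachment, and C6 carries the ketone carbonyl. That ketone links on to a second benzene ring, which holds a hydroxyl group and an azo link to a third ring with the sulfonamide group. In the cyclopentadiene, C5 and C1 are the terminal carbons of the diene unit, and one methylene group joins them.

Now we mark the changes. C2-C5 forms and C6-C1 forms. C2-C6, C5-C8 and C9-C1 each drop to a single bond, and C8-C9 turns into a double bond. As drawn, the step is a Diels-Alder reaction.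

What would we look for here? The forecaster was shown the structures, the bonds that change, the method and the questions, and no number. The forecaster reasoned that the ketone would polarise the alkene and lower its acceptor orbital. It expected that orbital to have its larger coefficient on C2. It reasoned that electron flow from the diene would run into C2, so C2-C5 should be the more advanced bond and C6-C1 the longer one. The forecaster reasoned that conjugation with the aryl ring on C2 would reduce that bias. It expected moderate unevenness between the two bonds. The forecaster judged the alkene to be only a moderately reactive dienophile. It reasoned that the diene would rest against the large flat substrate on the reactant side, and it expected part of that contact to be lost at the saddle point. It thought that this loss would raise the apparent barrier. A neural network potential named OrbMol v2 produced the energies and coordinates. The potential approximates ωB97M-V with def2-TZVPD. Energies and geometries both carry a correction from a small network taught on similar steps at the potential's target DFT level.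

Now we turn to the transition state. C2-C5 at the transition state, 2.19 Å, and C6-C1, 2.22 Å, are about the same. On the bond at C2, the blind guess of 2.15 Å for C2-C5 in the transition structure lay 0.04 Å too short. The forecast of 2.38 Å for C6-C1 came out 0.16 Å too long.

We can also ask about the bond orders. Bond orders (Wiberg) and charges are from GFN2-xTB. At the saddle point the computation finds C2-C5 with a bond order of 0.32 in the transition state and C6-C1 with a bond order of 0.30. In the alkene we read C2-C6 with a bond order of 1.43. In the cyclopentadiene we read C5-C8 with a bond order of 1.46, C8-C9 with a bond order of 1.39 and C9-C1 with a bond order of 1.48.

How high is the saddle point? Barriers are counted from the complex of the two partners, in gas-phase electronic energy. The calculation arrives at a barrier that comes to 22.1 kcal/mol. The blind guess of 21.0 kcal/mol for the barrier was 1.1 kcal/mol too low. The start is one located arrangement of the partners, in one conformer, which need not be the lowest.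

Where does the step come out? In the product we find a C2-C5 separation of 1.57 Å at the path's end and a C6-C1 distance of 1.56 Å at the product end of the path. The balance of the step is an energy change of -24.5 kcal/mol from one end of the path to the other. The carbonyl group on the alkene lies away from the diene (exo), and the other approach is not told here.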